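`N#Cc1ccc([C@@:5]2(C(F)(F)F)[CH2:9][C:6](=O)[O:2]2)cc1`

Take the bonds that have to be made and broken, and read them off the labels: C9-C5, O2-C6, C9-C6 and C5-O2 in `N#Cc1ccc([C@@:5]2(C(F)(F)F)[CH2:9][C:6](=O)[O:2]2)cc1>>N#Cc1ccc([C:5](C(F)(F)F)=[O:2])cc1.O=[C:6]=[CH2:9]`.

As drawn, from left to right, this step is a [2+2] cycloreversion of a beta-lactone to a ketene and a carbonyl compound.

What do you start from? Look at the left side: one molecule, and C5, C9, C6 and O2 make up its four-membered ring. What does each ring atom carry? C5 has four bonds to other heavy atoms: to O2, to C9, to the carbon of a trifluoromethyl group and to a benzene ring. It bears no hydrogen, and it is the one stereocentre of the molecule as drawn. The benzene ring has a cyano group para to C5. C9 is the methylene of the ring, with two hydrogens, bonded to C5 and to C6. C6 is a carbonyl carbon: it has a double bond to an oxygen outside the ring and single bonds to C9 and O2. O2 is the ring oxygen that links C6 to C5.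

Which bonds are lost? C9-C5 breaks and O2-C6 breaks. Trace the ring and you see that these two share no atom. What happens to the other two ring bonds? C9-C6 rises to a double bond, and C5-O2 rises to a double bond. The sigma framework of the benzene ring, the cyano group and the trifluoromethyl group take no part in these changes as drawn.

What is new on the right side? It holds two molecules and no lactone ring: the ketone `N#Cc1ccc([C:5](=[O:2])C(F)(F)F)cc1`, with C5 now a carbonyl carbon between the trifluoromethyl group and the benzene ring, and the ketene `[CH2:9]=[C:6]=O`, with C6 bound to two atoms, its oxygen and C9, and C9 a methylene end.

In this class one molecule passes through the saddle point; level, geometries and harmonic frequencies: B3LYP-D3(BJ)/def2-SVP; an ideal gas, 298.15 K, 1 atm; barriers count from the reactant at its lowest located minimum.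

A Gibbs free energy of activation adds to the electronic barrier the changes in zero-point energy, thermal enthalpy and, times minus the temperature, entropy.

52.9 kcal/mol in electronic energy, 49.8 kcal/mol in free energy: a correction of -3.1 kcal/mol.

One molecule keeps its translation and nearly all its rotation: the entropy term alone comes to -0.7 kcal/mol.

166 reactions of the class are counted: their median correction is -3.4 kcal/mol, and four of five run from -4.2 kcal/mol to -2.7 kcal/mol; here it lies inside that range.

For a further reaction of the class: its electronic barrier less 3.4 kcal/mol, margin 0.8 kcal/mol: enough in at least four of five counted reactions.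

52.9 kcal/mol less 3.4 kcal/mol leaves 49.5 kcal/mol; computed: 49.8 kcal/mol; the gap, 0.3 kcal/mol, lies inside the margin.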